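Let us put the step on the board: `COC(OC)/[CH:5]=[S+:6]/[O-:4].C[C:3]#[C:1]Br>>COC(OC)[C@H:5]1[S:6][O:4][C:1](Br)=[C:3]1C`. The forecaster pictured the left-hand molecule as a three-atom unit with C5 and O4 at its ends and S6 in the middle. As drawn, from left to right, this step is a 1,3-dipolar cycloaddition of a sulfine (a thiocarbonyl oxide) to an alkyne. Partner A is `COC(/[CH:5]=[S+:6]/[O-:4])OC`, which bears O4, C5 and S6, and partner B is `C[C:3]#[C:1]Br`, which bears C1 and C3.

Let us read the drawing slowly. C5 carries a hydrogen and the dimethoxymethyl group, C3 carries the methyl group, and C1 carries the bromine. Two bonds form, C5-C3 and O4-C1, and the product as drawn is a five-membered ring running through C5, S6, O4, C1 and C3. The triple bond between C3 and C1 is drawn as a double bond in that ring, and C5-S6 drops to a single bond.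

Now we follow the reasoning from these structures alone. The forecaster reasoned that C5 would carry the nucleophilic character of the three-atom unit (probably a mistake, as a sulfine's nucleophilic end is usually the oxygen), so C5-C3 should be the bond that leads. It reasoned that the methyl group on C3 would push electron density toward C1 and, mistakenly, that C1 would be the electron-poor carbon of the pair, when such a push would make C1 the more electron-rich one. Following its premise about C5, the forecaster thought the oxygen end would be the less nucleophilic terminus, and it expected that end to close onto C1 later and from a clearly longer distance. The forecaster reasoned that bending the linear alkyne would cost energy and that the carbon-sulfur-oxygen angle would have to bend as well. Those two costs should weigh on the barrier. It reasoned that a strongly exothermic step would pull the transition state toward the reactant side, but that the leading carbon-carbon contact would already be fairly advanced. The forecaster concluded that the transition state would be central. It also guessed a figure for each of the two forming distances and one for the barrier.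

Now we turn to the calculation and walk along its path. Along the path the bonds change in one stage. We stop at the saddle point and look at the carbon-carbon contact. The optimised structure has C5-C3 measuring 2.26 Å at the transition state; the forecast of 2.20 Å for C5-C3 is 0.06 Å shorter than the calculated value and counts as a hit. On the oxygen side, the same structure has O4-C1 measuring 2.19 Å. The forecast of 2.50 Å for O4-C1 is 0.31 Å longer than the calculated value. For comparison, the finished ring shows C5-C3 measuring 1.52 Å at the product end of the path and O4-C1 measuring 1.35 Å.

We turn from distances to the electrons between the atoms. The charges are IAO charges and the bond orders are of Wiberg's kind, in the IAO basis, at B3LYP-D3(BJ)/def2-SVP. The saddle point has C5-C3 with a bond order of 0.32 at the transition state and O4-C1 with a bond order of 0.27. Alongside them stand C5-S6 with a bond order of 1.35, C3-C1 with a bond order of 2.41 and S6-O4 with a bond order of 1.18. How far have the new bonds come? C5-C3 has made 32% of its change in bond order, and O4-C1 has made 25% of its change in bond order. On average the two forming bonds stand at 28% of their change in bond order, with a synchronicity of 0.87 at the transition state. The blind forecast that the transition state would be central does not hold: this is an early transition state.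

Next come the charges on the four atoms that make the new bonds. On partner A we start from -0.44 e on C5 at the reactant end of the path and -0.77 e on O4. The saddle point then has -0.31 e on C5 at the transition state and -0.70 e on O4. Partner B starts from -0.05 e on C3 at the reactant end of the path and -0.21 e on C1. It arrives at -0.07 e on C3 at the transition state and -0.13 e on C1.

What about the frontier orbitals of the two partners? Partner A has the HOMO of partner A at -6.9 eV at B3LYP-D3(BJ)/def2-SVP and the LUMO of partner A at -2.2 eV at B3LYP-D3(BJ)/def2-SVP. Partner B has the HOMO of partner B at -6.9 eV at B3LYP-D3(BJ)/def2-SVP and the LUMO of partner B at 0.3 eV at B3LYP-D3(BJ)/def2-SVP. The gap from the HOMO of partner A to the LUMO of partner B at B3LYP-D3(BJ)/def2-SVP, 7.2 eV, is larger than the gap from the HOMO of partner B to the LUMO of partner A at B3LYP-D3(BJ)/def2-SVP, 4.7 eV.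

Now the energies, and what they refer to. Unless something else is named, an energy here is an electronic energy at ωB97M-V/def2-TZVP on geometries from B3LYP-D3(BJ)/def2-SVP in the gas phase, and a barrier is counted from the complex of the two partners. Bending the partners has a price. The electronic distortion energy of partner B at B3LYP-D3(BJ)/def2-SVP in the gas phase, 13.2 kcal/mol, is larger than that of partner A, 11.1 kcal/mol. Once distorted, the two partners meet with an electronic interaction energy of -10.6 kcal/mol between the two distorted partners at the transition state at B3LYP-D3(BJ)/def2-SVP in the gas phase. The step as a whole comes to a reaction energy of -52.0 kcal/mol in electronic energy between the minima at the two ends of the path at ωB97M-V/def2-TZVP//B3LYP-D3(BJ)/def2-SVP in the gas phase. The calculation also gives a 13.6 kcal/mol barrier in electronic energy above the separated molecules at B3LYP-D3(BJ)/def2-SVP in the gas phase. The climb we came for is a 27.7 kcal/mol barrier in electronic energy above the complex of the two partners at ωB97M-V/def2-TZVP//B3LYP-D3(BJ)/def2-SVP in the gas phase; the blind forecast of 18.0 kcal/mol for the barrier in electronic energy above the complex of the two partners at ωB97M-V/def2-TZVP//B3LYP-D3(BJ)/def2-SVP in the gas phase lies 9.7 kcal/mol under the calculated value.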